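Start at the metal, with the step you asked about: `C#CC[C@@H]1C[C@H](n2cccc2[C:7](C(F)(F)F)=[O:5])C(=O)O1.[IrH+:1]<-1<-2<-3<-45(<-[c]6(C)[c-]4(C)[c]3(C)[c]2(C)[c]16C)<-[NH2:4]CC[N:2]5S(=O)(C)=O>>C#CC[C@@H]1C[C@H](n2cccc2[C@@H:7](C(F)(F)F)[OH:5])C(=O)O1.[Ir+:1]<-1<-2<-3<-45([NH:4]CC[N:2]5S(=O)(=O)C)<-[c]5([c]4(C)[c]3([c-]2(C)[c]51C)C)C`. The ligands of Ir1 at the start include pentamethylcyclopentadienyl and a mesylated ethylenediamine. Ir1 also carries the hydrogen H1, and N4 of the diamine carries H4, while N2 holds the sulfonyl group and is bonded to Ir1 as well. The other partner is a ketone: C7 is bonded to O5, to a trifluoromethyl group and to a pyrrole ring. The pyrrole nitrogen is bonded to a lactone ring, and that ring bears a propargyl group. The step is a transfer of two hydrogens, one from iridium and one from nitrogen, to a carbonyl group. In the drawing C7-H1 and O5-H4 form while Ir1-H1 and N4-H4 break. The alkyne, the lactone and the pyrrole come through the step with their bonds intact, and C7 ends as a carbon bearing a hydroxyl group. Both energies and geometries were taken from a neural network potential named OrbMol v2. The whole is neutral, as the charges drawn on the metal and on its ring cancel, and the two drawn molecules make up one complex at the start and at the end.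

The drawing leaves several things open. Do H1 and H4 travel together, or does one lead? How far has O5-C7 stretched at the top of the path? Does the diamine change its hold on Ir1 once the hydrogens have gone? And what does the passage cost?

Take the moving hydrogens first. Ir1-H1 is 1.60 Å in the first minimum and 1.75 Å at the transition state, and C7-H1 is 1.40 Å in the transition structure and 1.10 Å in the second minimum. The angle Ir1-H1-C7 is 154° at the transition state. In the first minimum N4-H4 is 1.02 Å, at the saddle point 1.04 Å. At this saddle point the hydride is the atom that moves, and the proton remains on nitrogen. The saddle-point length of O5-H4 is left out, as the method fixes it less well. O5-H4 is 0.98 Å in the second minimum.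

Now the carbonyl group. In the first minimum O5-C7 is 1.22 Å, at the transition state 1.27 Å, in the second minimum 1.41 Å.

Then the diamine on the metal. At the saddle point Ir1-N4 reads 2.13 Å; it is 2.15 Å in the first minimum and 2.01 Å in the second minimum, and Ir1-N2 reads 2.11 Å in the transition state, against 2.13 Å in the first minimum and 2.00 Å in the second minimum.

Last comes the cost. OrbMol v2 was fitted to ωB97M-V/def2-TZVPD; a small network trained at this level on like steps corrected the electronic energies. Zero-point energy is missing from the electronic energies, while a hydrogen moves in this step. Barriers are counted from the starting minimum, as gas-phase electronic energy. The step has an activation barrier of 11.9 kcal/mol. The barrier counts from one arrangement and conformer of the partners, and a lower one may exist. The second minimum sits 3.6 kcal/mol below the first, which leaves 15.5 kcal/mol for the reverse step.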